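Question: when `CC(C)/[CH:2]=[S+:4]/[O-:9]` adds across the triple bond of `N#Cc1cccc([C:7]#[CH:1])c1`, what barrier does each of the two possible orientations have, and how do their transition states differ?

In the sulfur-containing molecule, C2 bears the isopropyl group and one hydrogen. It is double-bonded to S4, which carries the formal positive charge, and S4 is bonded to O9, which carries the formal negative charge. In the alkyne, C1 is the terminal carbon with its hydrogen, and C7 bears the cyanophenyl ring. C2 and O9 are the two ends that must bond to the alkyne, and C1 and C7 are the two carbons that can receive them.

That gives a fork. In the names of the paths, the substituted carbon is C7. On the substituted carbon at oxygen path, the new bonds are C2-C1 and O9-C7: `CC(C)/[CH:2]=[S+:4]/[O-:9].N#Cc1cccc([C:7]#[CH:1])c1>>CC(C)[C@H:2]1[S:4][O:9][C:7](c2cccc(C#N)c2)=[CH:1]1`. On the substituted carbon at carbon path, they are C2-C7 and O9-C1: `CC(C)/[CH:2]=[S+:4]/[O-:9].N#Cc1cccc([C:7]#[CH:1])c1>>CC(C)[C@H:2]1[S:4][O:9][CH:1]=[C:7]1c1cccc(C#N)c1`. Each path closes a five-membered ring of C2, S4, O9 and the two alkyne carbons. In each, C2-S4 drops to a single bond and the triple bond between C1 and C7 drops to a double bond.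

The forecaster reasoned that C2, with its isopropyl group, would act as the carbon nucleophile of the pair. It reasoned that the cyanophenyl ring would make the alkyne mildly electron-poor, with its lowest empty orbital polarised toward C1. The forecaster thought that C2 should pair with C1 and O9 with C7. The forecaster argued that the other orientation would force the aryl ring and the isopropyl group onto adjacent ring carbons. The forecaster expected that the path with the substituted carbon at oxygen would have the lower barrier.

Energies are given in electronic energy at ωB97M-V/def2-TZVP//B3LYP-D3(BJ)/def2-SVP in the gas phase, unless something else is named, and a barrier is counted from the separated molecules. The blind forecast that the substituted carbon at oxygen path would have the lower barrier does not hold: the barrier in electronic energy above the separated molecules at ωB97M-V/def2-TZVP//B3LYP-D3(BJ)/def2-SVP in the gas phase on the substituted carbon at carbon path, 20.7 kcal/mol, and that on the substituted carbon at oxygen path, 20.4 kcal/mol, are about the same.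

To follow each path to its transition state, the measure is how far each forming bond has come; bond orders are Wiberg bond orders in the IAO basis, at B3LYP-D3(BJ)/def2-SVP. Take the substituted carbon at oxygen path: C2-C1 has covered 41% of the way to its product bond order at the transition state of the substituted carbon at oxygen path, and O9-C7 has covered 17% of the way to its product bond order. On average the two forming bonds stand at 29% of their change in bond order, and that structure has a synchronicity of 0.58 at the transition state of the substituted carbon at oxygen path.

On the substituted carbon at carbon path, the alkyne carbons have swapped partners: C2-C7 has covered 26% of the way to its product bond order at the transition state of the substituted carbon at carbon path, and O9-C1 has covered 36% of the way to its product bond order. On average the two forming bonds stand at 31% of their change in bond order, and this transition state shows a synchronicity of 0.84 at the transition state of the substituted carbon at carbon path.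

Set side by side, the two barriers leave this gap: the barrier in electronic energy above the separated molecules at ωB97M-V/def2-TZVP//B3LYP-D3(BJ)/def2-SVP in the gas phase of the substituted carbon at oxygen path and that of the substituted carbon at carbon path lie 0.3 kcal/mol apart, which counts as about the same. The substituted carbon at oxygen path and the substituted carbon at carbon path lie too close to name a winner.

Now to what sets the two transition states apart. The amount of bond change comes up for comparison: the mean share of their change in bond order that the two forming bonds have made at the transition state of the substituted carbon at carbon path, 31%, and that at the transition state of the substituted carbon at oxygen path, 29%, are about the same. The balance between the two forming bonds comes next: the synchronicity at the transition state of the substituted carbon at oxygen path, 0.58, is smaller than that at the transition state of the substituted carbon at carbon path, 0.84, and C2-C1 is further along than O9-C7 at the transition state of the substituted carbon at oxygen path. As to position along the path, the transition state is early in both paths.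

The products are two different rings. In the product of the substituted carbon at oxygen path, the cyanophenyl ring sits on the carbon bonded to O9, and in the other product it sits on the carbon bonded to C2. Between these two products, the reaction energy in electronic energy between the separate, relaxed molecules of the two sides at ωB97M-V/def2-TZVP//B3LYP-D3(BJ)/def2-SVP in the gas phase on the substituted carbon at oxygen path, -54.7 kcal/mol, is lower than that on the substituted carbon at carbon path, -53.1 kcal/mol. One pair of barriers remains: the barrier in electronic energy above the separated molecules at B3LYP-D3(BJ)/def2-SVP in the gas phase on the substituted carbon at carbon path, 9.1 kcal/mol, and that on the substituted carbon at oxygen path, 9.3 kcal/mol, are about the same.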